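At the reactant end of the path stands `COC(=O)c1ccc([C:8]2=[CH:5][C:7](=O)[C@H:6]2C)cc1`, a four-membered ring that carries a ketone carbonyl. The labels mark the four ring atoms. C8 bears the aromatic ring, with the ester group in the para position, and is doubly bonded to C5, which bears one hydrogen. C7 is the carbonyl carbon. C6 bears the methyl group and one hydrogen, and it is bonded to both C7 and C8.

The reaction as drawn is `COC(=O)c1ccc([C:8]2=[CH:5][C:7](=O)[C@H:6]2C)cc1>>COC(=O)c1ccc(/[C:8]([CH:5]=[C:7]=O)=[CH:6]/C)cc1`. The step drawn here, read from left to right, is an electrocyclic ring opening of a cyclobutenone to a vinylketene.

One bond breaks in the drawing, C7-C6, and none forms. In the same step C7-C5 rises to a double bond, C8-C6 rises to a double bond, and C5-C8 drops to a single bond. On the right of the arrow, C6 is bonded to C8 alone among these four atoms, and the four form an open chain: C6, C8, C5, C7. The aromatic ring and its ester group are drawn alike on both sides of the arrow, and they stand on C8 in each structure.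

Two conventions apply from here on. Barriers are counted from the minimum at the reactant end of the path; unless something else is named they are given in electronic energy, in the gas phase, at B3LYP-D3(BJ)/def2-SVP. By bond order is meant the Wiberg bond order in the IAO basis, by charge the IAO charge.

The bond to watch is C7-C6. Where does it stand at the opening of the stretch of the path in which the bonds change? At 3% of the stretch of the path in which the bonds change the electronic energy at B3LYP-D3(BJ)/def2-SVP in the gas phase is 10.7 kcal/mol above the minimum at the reactant end of the path, with C7-C6 at 1.66 Å (bond order 0.85).

C7-C6 is the one bond drawn as breaking. At what place on the path does it reach the midpoint of its change? C7-C6 reaches half of its change at 47% of the stretch of the path in which the bonds change.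

C5 is the atom shared by C7-C5 and C5-C8, and C8 is the atom shared by C5-C8 and C8-C6. Where does the transition state lie? The transition state comes at 53% of that stretch.

How far has the bond change come at that saddle point? Judged by how far the bond change has come at the transition state, 58% (under 40% early, over 60% late), the transition state is central; the per cent of the stretch says where it lies on the way, which is another measure.

How high is the barrier? The calculation gives a 28.5 kcal/mol barrier in electronic energy above the minimum at the reactant end of the path at B3LYP-D3(BJ)/def2-SVP in the gas phase. Beside it stands a 31.4 kcal/mol barrier in electronic energy above the minimum at the reactant end of the path at ωB97M-V/def2-TZVP//B3LYP-D3(BJ)/def2-SVP in the gas phase.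

Then the bond to look at is again C7-C6. What is left of it on the product side of the transition state? At 77% of the stretch of the path in which the bonds change the electronic energy at B3LYP-D3(BJ)/def2-SVP in the gas phase is 23.7 kcal/mol above the minimum at the reactant end of the path, with C7-C6 at 2.32 Å (bond order 0.19).

The point at 77% of that stretch is not the path's end: its energy stands 23.3 kcal/mol above the minimum at the product end of the path. The calculation finds a reaction energy in electronic energy between the minima at the two ends of the path at B3LYP-D3(BJ)/def2-SVP in the gas phase that comes to 0.4 kcal/mol.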